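`F[C:8]([CH2:7][O:6][CH:4]=[CH2:1])=[CH2:9]>>F[C:8](=[CH2:7])[CH2:9][CH2:1][CH:4]=[O:6]`

`C[C:8]([CH2:7][O:6][CH:4]=[CH2:1])=[CH2:9]>>C[C:8](=[CH2:7])[CH2:9][CH2:1][CH:4]=[O:6]`

The two reactions shown share their class: either one, taken from left to right as drawn, is a Claisen-type [3,3]-sigmatropic rearrangement of an allyl vinyl or allyl aryl ether, sulfide or amine.

Both reactions run on the same chain of six labelled atoms: C1, C4, O6, C7, C8, C9. On the left-hand side of each stands an ether: O6 carries the vinyl unit through C4, with C1 at its end, and the allyl unit through C7, with C8 doubly bonded to C9. On the right-hand side stands an open-chain aldehyde, with C4 as the aldehyde carbon. The right-hand side has the new bond C1-C9, and O6-C7 is gone. C4-O6 and C7-C8 each rise to a double bond; C1-C4 and C8-C9 each drop to a single bond. The one group changed is on C8: a fluorine atom in the fluoro member, a methyl group in the methyl member. On both sides it sits on C8, an atom whose own bonds change, one bond away from C7 and C9.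

At neither level is a structure relaxed again: reactants and products stand as optimised at B3LYP-D3(BJ)/def2-SVP; both reaction energies are defined alike: the difference between the reactant and the product, each at its lowest located minimum, with the left-hand side subtracted; gas phase and electronic energy are common to the four reaction energies; a difference of 1.0 kcal/mol or less is too close to call; above that, the lower reaction energy is the more negative or less positive one.

At M06-2X/def2-TZVP the reaction energy of the fluoro member is -17.0 kcal/mol and that of the methyl member -14.6 kcal/mol: the fluoro member is lower in reaction energy by 2.4 kcal/mol.

Taken at ωB97M-V/def2-TZVP, the reaction energy is -19.6 kcal/mol in the fluoro member's case and -17.0 kcal/mol in the methyl member's; the fluoro member's reaction energy is the lower of the two, by 2.6 kcal/mol.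

Subtracting the fluoro member's reaction energy from the methyl member's gives the energy of a formal exchange: the methyl member's reaction forwards, the fluoro member's backwards.

Between M06-2X/def2-TZVP and ωB97M-V/def2-TZVP the shifts in reaction energy are -2.6 kcal/mol for the fluoro member, -2.4 kcal/mol for the methyl member: the difference goes from +2.4 kcal/mol to +2.6 kcal/mol, a change of 0.2 kcal/mol.

In this class, where 1,459 pairs of 1,490 reactions are counted, signs aside, the median is 2.6 kcal/mol for a reaction energy's shift and 0.3 kcal/mol for a difference's change, and 0.5 kcal/mol bounds the change in eight pairs out of ten; ranking is possible at M06-2X/def2-TZVP for 1,037 pairs: at ωB97M-V/def2-TZVP the ranking comes out the same in 982, opposite in none, too close to call in 55; this pair was itself counted.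

For one more pair from the class, estimate the difference at ωB97M-V/def2-TZVP by the one at M06-2X/def2-TZVP; eight times out of ten the two lie within 0.5 kcal/mol; the ranking is kept in 982 of 1,037 ranked pairs; for a single reaction energy the median shift is 2.6 kcal/mol, two times the difference's 0.3 kcal/mol or more; whether either level is right in itself, these counts do not say.

The rule, applied to this pair, misses by 0.2 kcal/mol, within the 0.5 kcal/mol allowed; and the fluoro member keeps the lower reaction energy from M06-2X/def2-TZVP to ωB97M-V/def2-TZVP.

How often such an estimate holds was counted on some computed cases of the class; for further cases it may hold less often.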